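One change between the two structures: the alkyne `C#CC(C)(C)CC#N` carries a cyanomethyl group, and the alkyne `C#CC(C)(C)C1CC1` carries a cyclopropyl group in the same spot. Both groups hang on the carbon that also holds two methyl groups, and that carbon is bonded to the internal alkyne carbon. The partner stays the same, `O=C=C(Cl)Cl`. For the cyanomethyl member the step is drawn as `O=[C:5]=[C:7](Cl)Cl.CC(C)(CC#N)[C:1]#[CH:3]>>CC(C)(CC#N)[C:1]1=[CH:3][C:7](Cl)(Cl)[C:5]1=O`, and the cyclopropyl member is drawn the same way with its own group. Labels carry over between the members. C1 is the internal alkyne carbon, C3 is the terminal one with its hydrogen, C5 is the carbonyl carbon of the partner and C7 is the carbon with the two chlorines. Two bonds form, C7-C3 and C5-C1, and a ring closes through C1, C3, C7 and C5. Neither group sits on a reacting atom, but each sits on a neighbour of one: the carbon with the methyl groups stands between each group and C1.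

What does a change at that position do to the barrier? And what, if anything, does it do to the two new bonds and the atoms that carry them at the transition state?

The setting, unless another is named: electronic energy, ωB97M-V/def2-TZVP//B3LYP-D3(BJ)/def2-SVP, the gas phase, with a barrier measured from the separated molecules. In the calculation, from the cyclopropyl member to the cyanomethyl member the barrier in electronic energy above the separated molecules at ωB97M-V/def2-TZVP//B3LYP-D3(BJ)/def2-SVP in the gas phase goes down by 1.3 kcal/mol, from 18.3 kcal/mol to 17.0 kcal/mol.

Now each transition state. The bond orders are of Wiberg's kind, in the IAO basis and the charges are IAO charges, at B3LYP-D3(BJ)/def2-SVP. The carbon bearing each group is bonded to C1. The bond to take up next is C5-C1, then C7-C3 at the other end of the alkyne. Which of them has moved further in each member? At the transition state of the cyclopropyl member, C5-C1 is further along than C7-C3, and C5-C1 is further along than C7-C3 at the transition state of the cyanomethyl member. How far along the path do the two saddle points lie? The transition state is early in both members. Side by side, the two members are about the same in the share of its change in bond order that C7-C3 has made, the share of its change in bond order that C5-C1 has made, the charge on C7, the charge on C5 and the charge on C1, all at the transition state.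

The atom left to ask about is C3, the terminal alkyne carbon. The charge on C3 at the transition state of the cyclopropyl member, -0.11 e, is more negative than that at the transition state of the cyanomethyl member, -0.08 e.

Then the end of the step. For the products `CC(C)(CC#N)C1=CC(Cl)(Cl)C1=O` and `CC(C)(C1=CC(Cl)(Cl)C1=O)C1CC1`, the reaction energy in electronic energy between the separate, relaxed molecules of the two sides at ωB97M-V/def2-TZVP//B3LYP-D3(BJ)/def2-SVP in the gas phase for the cyclopropyl member, -55.7 kcal/mol, and that for the cyanomethyl member, -56.0 kcal/mol, are about the same. Back to the two barriers in a second setting, where the barrier in electronic energy above the separated molecules at B3LYP-D3(BJ)/def2-SVP in the gas phase for the cyclopropyl member, 10.7 kcal/mol, and that for the cyanomethyl member, 9.9 kcal/mol, are about the same.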